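`C1CC1[C:5]#[N+:6][O-:3].COC[C:4]#[CH:9]`

The bonds to make are C5-C4 and O3-C9, and you can find their atoms in the reaction as drawn: `C1CC1[C:5]#[N+:6][O-:3].COC[C:4]#[CH:9]>>COC[c:4]1[c:5](C2CC2)[n:6][o:3][cH:9]1`. As drawn, from left to right, this step is a 1,3-dipolar cycloaddition of a nitrile oxide to an alkyne.

What do you have on the left? In `[O-:3][N+:6]#[C:5]C1CC1`, C5 carries a cyclopropyl group and a triple bond to N6; N6 bears the formal plus charge, and O3, bonded to N6, bears the formal minus charge. And the other molecule? `[CH:9]#[C:4]COC` is a terminal alkyne: C9 bears one hydrogen, and C4, triple-bonded to C9, bears a methoxymethyl group, a methylene joined through oxygen to a methyl group.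

Which ends meet? C5 joins C4 and O3 joins C9, one new bond at each end of the chain C5, N6, O3. What is new in `COC[c:4]1[cH:9][o:3][n:6][c:5]1C1CC1`? You now have a five-membered ring of C4, C5, N6, O3 and C9. Its C5 and C4 are neighbours bearing the cyclopropyl and methoxymethyl groups, its C9 bears the hydrogen and is bonded to O3, and both formal charges are gone. C5-N6 and C4-C9, triple in the reactants, are ring bonds here.

Electronic energies in the gas phase, barriers from the separated molecules; both levels on geometries from B3LYP-D3(BJ)/def2-SVP. 9.5 kcal/mol at B3LYP-D3(BJ)/def2-SVP, 12.1 kcal/mol at B3LYP-D3(BJ)/def2-TZVP: this step's barrier moves by +2.6 kcal/mol between the two. Its class, 138 steps computed alike, has a median of +2.8 kcal/mol for that change, with eight of ten from +2.1 kcal/mol to +3.7 kcal/mol: this step lies inside that span. For a next step of this class computed alike, add the class's median to its barrier at B3LYP-D3(BJ)/def2-SVP and allow 0.9 kcal/mol either way for the barrier at B3LYP-D3(BJ)/def2-TZVP: it held in eight of ten or more of these steps. Taken as it is, this step's barrier at B3LYP-D3(BJ)/def2-SVP misses the one at B3LYP-D3(BJ)/def2-TZVP by 2.6 kcal/mol; once the median is added the distance is 0.2 kcal/mol (the sum: 12.3 kcal/mol): within the allowance. This step is not among the 138 steps counted.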